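In `CCC[C:5](/[CH:2]=[N:7]/C)=[C:9](\C)[CH3:1]>>CCC/[C:5](=[CH:2]/[NH:7]C)[C:9](C)=[CH2:1]`, the imine nitrogen N7 carries a methyl group and a double bond to C2, a carbon that bears a single hydrogen. C2 is attached to C5, which holds a propyl group and a double bond to C9. C9 carries two methyl groups, and one of these, C1, holds the hydrogen H1 that moves. The reactant is an imine whose carbon C2 stands on a carbon-carbon double bond with four carbon substituents, and N7 and C1 lie at the two ends of the chain of atoms N7, C2, C5, C9, C1. The step moves H1 from carbon to nitrogen: H1-C1 breaks and H1-N7 forms. In the same step C1-C9 rises to a double bond, C5-C2 rises to a double bond, C9-C5 drops to a single bond and C2-N7 drops to a single bond. C1 is now a methylene end, and N7 is an amine nitrogen bearing the former H1.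

38 reactions that we have computed ourselves make up a card (the numbers of one class's reactions, counted together) of this reaction's class: each is, as drawn, a [1,5] sigmatropic shift of hydrogen from a methyl group, cis to the imine carbon and facing the lone pair of nitrogen, to the nitrogen of a 1-azadiene, giving a dienamine; these reactions all start from an aldimine of 3-methylbut-2-enal with a carbon group on nitrogen or an N-methyl aldimine of a 2-substituted 3-methylbut-2-enal. Energies are electronic energies at ωB97M-V/def2-TZVP//B3LYP-D3(BJ)/def2-SVP in the gas phase; a barrier counts from the minimum at the reactant end of the path. Half of the card's barriers lie under 28.9 kcal/mol, half over it; the middle eight tenths reach from 28.1 kcal/mol to 29.5 kcal/mol. The card's test on itself: each member is left out in turn and given the median of the others; the mean absolute error is 0.5 kcal/mol, and 100% of the estimates lie within two kcal/mol. For this reaction the estimate, the median of the other members, is 28.9 kcal/mol. The calculation on this reaction itself puts the barrier at 29.3 kcal/mol. This reaction's barrier falls inside the span of eight of ten of the card's barriers. The estimate is 0.4 kcal/mol too low; this miss is about as large as the card's mean error, 0.5 kcal/mol. At the saddle point, H1-N7: between 1.31 Å and 1.33 Å in eight of ten of the card's reactions, 1.32 Å by the card's estimate, 1.30 Å in the calculation; H1-C1: between 1.39 Å and 1.41 Å in eight of ten of the card's reactions, 1.40 Å by the card's estimate, 1.41 Å in the calculation.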